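`C[C:6]#[C:8][CH2:2][B:9]1OCCO1.C1CC1[CH:7]=[O:3]`

The ring in which the bonds change has six atoms, labelled B9, C2, C8, C6, C7 and O3 in the reaction as drawn: `C[C:6]#[C:8][CH2:2][B:9]1OCCO1.C1CC1[CH:7]=[O:3]>>C[C:6](=[C:8]=[CH2:2])[C@H:7](C1CC1)[O:3][B:9]1OCCO1`. The step drawn here, read from left to right, is a propargylboration of an aldehyde, in which the far end of the triple bond takes the carbonyl carbon over a ring of six.

Left side, two molecules. One is a propargyl boronate, `C[C:6]#[C:8][CH2:2][B:9]1OCCO1`: the boron atom B9 belongs to a dioxaborolane ring and carries the methylene carbon C2. Next along the chain come C8 and C6, the two carbons of the triple bond, and C6 bears a methyl group. The other molecule is cyclopropanecarbaldehyde, `[O:3]=[CH:7]C1CC1`, with C7 as the carbonyl carbon, O3 as its oxygen, and the cyclopropyl ring on C7.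

Right side, one molecule: `[CH2:2]=[C:8]=[C:6](C)[C@@H:7]([O:3][B:9]1OCCO1)C1CC1`, an allene and a borate ester in one. Two bonds form. C6-C7 is the new carbon-carbon bond, and B9-O3 is the new boron-oxygen bond. One bond breaks: C2-B9, so boron ends up on the aldehyde's oxygen and has lost its carbon. Note the changes in the chain as well. C8-C2 rises to a double bond, C6-C8 is triple on the left and double on the right, and O3-C7 drops to a single bond. C2 is now the methylene end of the allene. C7 is a stereocentre in the product, drawn with one configuration.

A reaction energy here is the product side's energy less the reactant side's, taken between the separate, relaxed molecules of the two sides; the geometries, the harmonic frequencies and the energies all come from one level, B3LYP-D3(BJ)/def2-SVP in the gas phase; throughout this class two molecules become one. This step's reaction energy: -40.3 kcal/mol in electronic energy, -37.1 kcal/mol with zero-point energy; the correction is +3.2 kcal/mol. Joining two molecules into one turns part of their free motion into vibrations; each vibration holds zero-point energy even at absolute zero, and the product side carries more of that energy: the surplus is the correction. Over all 30,156 computed steps in which two molecules become one, whatever their class, none larger than 28 non-hydrogen atoms, +4.5 kcal/mol is the median correction, and from +3.4 kcal/mol to +5.6 kcal/mol lie four in five; for a step whose class is not counted, that gives the rule by the count of molecules: electronic reaction energy plus 4.5 kcal/mol, margin 1.1 kcal/mol. That margin comes from the classes counted, most of them cycloadditions, and holds less often outside them. In this class by itself 48 steps are counted: a median correction of +3.8 kcal/mol, with four in five from +3.1 kcal/mol to +4.3 kcal/mol; the step told here stands inside that range. On a further step of the class the estimate of the reaction energy with zero-point energy is its electronic reaction energy plus 3.8 kcal/mol, with a margin of 0.7 kcal/mol (how far that range reaches from its median: at least four in five of the counted steps stay within that margin); a margin here is on the correction alone, not on the reaction energy's own accuracy. Worked on this step, the rule by the count of molecules gives -35.8 kcal/mol; the calculation has -37.1 kcal/mol; the two lie 1.3 kcal/mol apart, outside the count's margin of 1.1 kcal/mol. The class's rule, worked likewise: -40.3 kcal/mol plus 3.8 kcal/mol gives -36.5 kcal/mol, and that lies 0.6 kcal/mol from the computed -37.1 kcal/mol, inside the class's margin of 0.7 kcal/mol; the nearer estimate is the class's.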